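The step as drawn is `C/[N:2]=[CH:1]/[O:3][c:8]1ccc(OC(F)(F)F)cn1>>C[N:2]([CH:1]=[O:3])[c:8]1ccc(OC(F)(F)F)cn1`. On the left, C8 is a carbon of a pyridine ring and stands next to the ring nitrogen. A trifluoromethoxy group sits on the ring carbon across from C8. O3 links C8 to C1, and C1 carries one hydrogen. C1 is double-bonded to N2, and N2 carries a methyl group.

Which bonds have to change? Comparing the two sides, the new bond C8-N2 forms and C8-O3 breaks. In the same step, O3-C1 rises to a double bond and C1-N2 drops to a single bond. The pyridine ring has moved from oxygen to nitrogen, and C1 now belongs to a formyl group on N2.

The step drawn here, read from left to right, is a Chapman rearrangement.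

How high is the barrier of this step, and how far does the figure move with the way it is quoted? Any figure needs its terms, so these come here. To fix them, unless something else is named, barriers are counted from the reactant at its lowest located minimum and given in electronic energy, in the gas phase, at ωB97M-V/def2-TZVP//B3LYP-D3(BJ)/def2-SVP.

Between the two structures, the calculation finds a barrier that comes to 37.7 kcal/mol in electronic energy above the reactant at its lowest located minimum at ωB97M-V/def2-TZVP//B3LYP-D3(BJ)/def2-SVP in the gas phase.

What becomes of that figure at other levels of theory, on the same geometries? With the saddle point and the minima on both sides kept as optimised at B3LYP-D3(BJ)/def2-SVP, the barrier in electronic energy above the reactant at its lowest located minimum in the gas phase comes to 38.7 kcal/mol at B3LYP-D3(BJ)/def2-SVP, 39.5 kcal/mol at B3LYP/6-31G(d), 37.1 kcal/mol at PBE0-D3(BJ)/def2-SVP and 37.7 kcal/mol at ωB97M-V/def2-TZVP.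

How do two of these values stand against the level of the geometries themselves? For one of them, going from B3LYP-D3(BJ)/def2-SVP to B3LYP/6-31G(d)//B3LYP-D3(BJ)/def2-SVP, in electronic energy in the gas phase, moves the barrier, counted from the reactant at its lowest located minimum, by 0.8 kcal/mol: the two values count as about the same. For the other, going from B3LYP-D3(BJ)/def2-SVP to PBE0-D3(BJ)/def2-SVP//B3LYP-D3(BJ)/def2-SVP, in electronic energy in the gas phase, lowers the barrier, counted from the reactant at its lowest located minimum, by 1.6 kcal/mol.

Does a continuum around the molecule change the figure? Two solvents appear here, each with two models. For the first solvent, at B3LYP-D3(BJ)/def2-SVP, in electronic energy, a conductor-like polarizable continuum model of acetonitrile in place of the gas phase lowers the barrier, counted from the reactant at its lowest located minimum, by 3.0 kcal/mol. With its second model, at B3LYP-D3(BJ)/def2-SVP, in electronic energy, the SMD (solvation model based on density) continuum model of acetonitrile in place of the gas phase lowers the barrier, counted from the reactant at its lowest located minimum, by 3.7 kcal/mol. For the other solvent, at B3LYP-D3(BJ)/def2-SVP, in electronic energy, a conductor-like polarizable continuum model of toluene in place of the gas phase lowers the barrier, counted from the reactant at its lowest located minimum, by 1.6 kcal/mol. With its second model, at B3LYP-D3(BJ)/def2-SVP, in electronic energy, the SMD (solvation model based on density) continuum model of toluene in place of the gas phase lowers the barrier, counted from the reactant at its lowest located minimum, by 2.2 kcal/mol.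

Where does the step lead once the saddle point is passed? Beyond it stands the product, `CN(C=O)c1ccc(OC(F)(F)F)cn1`.

The step has a reaction energy that comes to -25.1 kcal/mol in electronic energy between the minima at the two ends of the path at B3LYP-D3(BJ)/def2-SVP in the gas phase.

It also has a reaction energy that comes to -21.1 kcal/mol in electronic energy between the minima at the two ends of the path at ωB97M-V/def2-TZVP//B3LYP-D3(BJ)/def2-SVP in the gas phase.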